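`C[Si](C)(C)O/[C:6]([CH:10]=[CH2:9])=[CH:7]/[CH:5]=[CH:8]\[CH3:4]>>C[Si](C)(C)O[C:6](=[CH:10]/[CH3:9])/[CH:7]=[CH:5]\[CH:8]=[CH2:4]`

`CCOC(=O)/[C:6]([CH:10]=[CH2:9])=[CH:7]/[CH:5]=[CH:8]\[CH3:4]>>CCOC(=O)[C:6](=[CH:10]/[CH3:9])/[CH:7]=[CH:5]\[CH:8]=[CH2:4]`

The two reactions shown share their class: either one, taken from left to right as drawn, is a [1,7]-sigmatropic hydrogen shift.

What stays the same in both: a chain of seven carbons, running C4, C8, C5, C7, C6, C10, C9, with one group on C6. Left-hand side of either reaction: an open triene whose methyl end is C4, carrying H4, and whose methylene end is C9. Right-hand side: again an open triene, now with C9 as the methyl end, carrying H4, and C4 as the methylene end. Bond changes, identical for the two reactions: H4-C9 forms and H4-C4 breaks. C4-C8, C5-C7 and C6-C10 each rise to a double bond; C8-C5, C7-C6 and C10-C9 each drop to a single bond. The one thing changed is the group on C6: the trimethylsiloxy member has a trimethylsiloxy group there, joined through its oxygen, and the ethoxycarbonyl member has an ethoxycarbonyl group, joined through its carbonyl carbon. On each side the group stands directly on an atom whose bonds change: C6 is double-bonded to C7 on the left-hand side and to C10 on the right-hand side. Counted along the chain, C6 lies two bonds from C9 and four bonds from C4, the two carbons whose bonds to H4 change.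

Both reaction energies are defined alike: the difference between the reactant and the product, each at its lowest located minimum, with the left-hand side subtracted; what is compared throughout is the electronic reaction energy in the gas phase; the same structures, those optimised at B3LYP-D3(BJ)/def2-SVP, are used at both levels; a difference of 1.0 kcal/mol or less is too close to call; above that, the lower reaction energy is the more negative or less positive one.

The trimethylsiloxy member's reaction energy at B3LYP-D3(BJ)/def2-SVP amounts to 1.2 kcal/mol, the ethoxycarbonyl member's to 0.6 kcal/mol, 0.6 kcal/mol from each other: no lower member is named.

The reaction energies at ωB97M-V/def2-TZVP are 1.7 kcal/mol (the trimethylsiloxy member) and -2.1 kcal/mol (the ethoxycarbonyl member); the ethoxycarbonyl member's reaction energy is the lower of the two, by 3.8 kcal/mol.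

On paper, the ethoxycarbonyl member's reaction forwards and the trimethylsiloxy member's backwards add up to an exchange, whose energy is the ethoxycarbonyl member's reaction energy less the trimethylsiloxy member's.

As the level changes, the trimethylsiloxy member's reaction energy shifts by +0.5 kcal/mol, the ethoxycarbonyl member's by -2.7 kcal/mol; with its sign, the difference is -0.6 kcal/mol before and -3.8 kcal/mol after the change, 3.2 kcal/mol apart.

From 66 reactions of this class 164 pairs were formed and counted: the median shift of a reaction energy is 0.7 kcal/mol in size, the median change of a difference 1.2 kcal/mol; eight in ten differences change by 2.3 kcal/mol or less; ranking is possible at B3LYP-D3(BJ)/def2-SVP for 96 pairs: at ωB97M-V/def2-TZVP the ranking comes out the same in 80, opposite in none, too close to call in 16; this pair is one of the pairs counted for the class.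

If a pair is a new one of this class, carry the difference at B3LYP-D3(BJ)/def2-SVP over unchanged; eight times out of ten the difference at ωB97M-V/def2-TZVP lies within 2.3 kcal/mol of that; the ranking is kept in 80 of 96 ranked pairs; single reaction energies are shifted no more than differences in this class: 0.7 kcal/mol against 1.2 kcal/mol in the median; the 2.3 kcal/mol reflects how the differences scatter, not how accurate either level is.

This pair: a change of 3.2 kcal/mol in the difference, outside the 2.3 kcal/mol that covers eight pairs in ten; and a ranking is possible at ωB97M-V/def2-TZVP (the ethoxycarbonyl member lower) but not at B3LYP-D3(BJ)/def2-SVP.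

How often such an estimate holds was counted on some computed cases of the class; for further cases it may hold less often.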